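Student: How high is the barrier when `C=C(O)OC(N)=O` gives up carbon dioxide in one four-membered ring, and what does the saddle point look like?

Tutor: Let me begin with someone who saw only the drawings. The forecaster thought at once of a nitrogen shift around a small ring. It reasoned that the nitrogen would have to reach the vinylic carbon while leaning on the carbonyl carbon. It argued that the compressed angles of such a ring should make the climb costly. The forecaster expected some help from the push of the nitrogen lone pair and from the pull of a carbonyl carbon eager to become linear. The forecaster judged that the departing carbon dioxide would draw the saddle point toward the reactant side, but it concluded that the ring would make the three bond changes advance as one. For the lengths, the forecaster expected the bond from nitrogen to the carbonyl carbon to be appreciably stretched, and it pictured the new bond to nitrogen as long but clearly engaged.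

Now the structures themselves, with labels: `C=[C:2](O)[O:7][C:8](=O)[NH2:3]>>O=[C:8]=[O:7].C=[C:2](O)[NH2:3]`. In the reactant, C2 carries a hydroxyl group, a terminal methylene group and O7. O7 is bonded to C8, and C8 carries a carbonyl oxygen and the amino nitrogen N3. Between reactant and products C2-N3 forms, C2-O7 breaks and C8-N3 breaks. The four atoms C2, O7, C8 and N3 make up the ring at the saddle point. On the product side stand two molecules, `O=C=O` and `C=C(N)O`.

What does the geometry of the saddle point look like? The calculation gives 1.92 Å for C2-N3 and 1.82 Å for C2-O7 and 1.50 Å for C8-N3 at the transition state. To ask how much bonding these distances carry, we need a convention: the charges are IAO charges and the bond orders are of Wiberg's kind, in the IAO basis, at B3LYP-D3(BJ)/def2-SVP on the data set's geometries. For the two bonds at C2 the calculation gives a C2-N3 bond order of 0.44 at the transition state and a C2-O7 bond order of 0.45. For the two bonds at C8 it gives a C8-N3 bond order of 0.85 and a C8-O7 bond order of 1.27. On the two breaking bonds: at the transition state, C8-N3 is less advanced than C2-O7. Expressed as shares of each bond's change: C2-O7 has made 54% of its change in bond order at the transition state, and C8-N3 has made 28% of its change in bond order. For the new bond, C2-N3 has made 39% of its change in bond order. By these shares, the three bond changes advance less evenly than the forecaster expected. Over the whole ring, on average the three forming and breaking bonds stand at 40% of their change in bond order. The charges around the ring come out as a charge of 0.41 e on C2, a charge of -0.46 e on O7 and a charge of 0.58 e on C8. The nitrogen carries a charge of -0.44 e on N3.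

Now your question about height. A word on conventions: the level is B3LYP-D3/TZVP in the gas phase and the energies are given in electronic energy, unless something else is named; a barrier is counted from the reactant as the data set optimised it on its own. Bond orders and charges are ours, at B3LYP-D3(BJ)/def2-SVP on the geometries of the RGD1 data set; the energies are that set's own, at B3LYP-D3/TZVP; the set assigned the saddle point to this reaction with a trained classifier, and it reports no path followed from it at a DFT level. The calculation gives a 62.2 kcal/mol barrier in electronic energy at B3LYP-D3/TZVP in the gas phase (above the reactant as the data set optimised it on its own). Between the two sides it gives a reaction energy of -3.9 kcal/mol in electronic energy at B3LYP-D3/TZVP in the gas phase (between the molecules of the two sides, each as the data set optimised it on its own). For the way back it gives a reverse barrier of 66.1 kcal/mol in electronic energy at B3LYP-D3/TZVP in the gas phase (above the separate products, each as the data set optimised it on its own).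

That leaves the comparison, item by item. On the new bond to nitrogen: the blind forecast of 2.00 Å for C2-N3 at the transition state came out 0.08 Å too long, which counts as a hit. On the bond between nitrogen and the carbonyl carbon: the forecast of 1.85 Å for C8-N3 came out 0.35 Å too long. On the character of the saddle point: the blind forecast that the transition state would be central holds: this is a central transition state. On the height: the blind forecast of 42.0 kcal/mol for the barrier in electronic energy at B3LYP-D3/TZVP in the gas phase (above the reactant as the data set optimised it on its own) came out 20.2 kcal/mol too low.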